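On the sulfine `C/[C:6](=[S+:4]\[O-:9])c1c(F)c(F)c(F)c(F)c1F`, C6 bears a methyl group and a pentafluorophenyl ring and is double-bonded to S4. S4 carries the formal positive charge, and O9, bonded to it, carries the formal negative charge. On the alkyne `C[C:1]#[C:3]Br`, C1 bears a methyl group and C3 bears a bromine atom, and a triple bond joins these two carbons.

The reaction as drawn is `C/[C:6](c1c(F)c(F)c(F)c(F)c1F)=[S+:4]\[O-:9].C[C:1]#[C:3]Br>>C[C@@:6]1(c2c(F)c(F)c(F)c(F)c2F)[S:4][O:9][C:3](Br)=[C:1]1C`.

As drawn, from left to right, this step is a 1,3-dipolar cycloaddition of a sulfine (a thiocarbonyl oxide) to an alkyne.

This sulfine has two forms, and this step starts from the one with the larger group on carbon across from the oxygen; its barrier and reaction energy count from that form alone.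

Which end of the sulfine meets which end of the alkyne? The carbon end meets the methyl-bearing alkyne carbon, and C6-C1 forms. The oxygen end meets the bromine-bearing alkyne carbon, and O9-C3 forms.

What becomes of the multiple bonds? C6-S4 drops to a single bond. C1-C3, a triple bond in the alkyne, drops to a double bond.

What does the product look like at the reacting atoms? The product `C[C:1]1=[C:3](Br)[O:9][S:4][C@@:6]1(C)c1c(F)c(F)c(F)c(F)c1F` is a five-membered ring running C6, S4, O9, C3, C1 and back to C6, and it carries no formal charges. C6 has four different neighbours there: S4, C1, the methyl carbon and the attached carbon of the pentafluorophenyl ring. It is drawn as a stereocentre with a defined configuration. C3 is bonded to both oxygen and bromine.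

Every barrier here is an electronic energy at B3LYP-D3(BJ)/def2-SVP; the structures are the gas-phase ones throughout, and a solvent model is laid on them in single-point calculations; the zero of every barrier is the separated molecules.

This step's barrier stands at 15.7 kcal/mol in the gas phase and at 17.5 kcal/mol in a conductor-like polarizable continuum model of acetonitrile; that makes a shift of +1.8 kcal/mol.

Looking at all 695 counted steps of this class, the median of the shifts is +3.1 kcal/mol, and +1.5 kcal/mol to +4.2 kcal/mol is the span of eight in ten; this step is one of the counted; it lies within that span.

Turning to a further step of this class, its barrier in the gas phase plus 3.1 kcal/mol stands for the one in the conductor-like model of acetonitrile, in most cases within 1.6 kcal/mol, the farthest that the span runs from its median; no error of a continuum model is in that margin, only the spread of the shift; with 1.6 kcal/mol of margin on 3.1 kcal/mol, eight cases of ten share the sign of the shift, while its size runs from +1.5 kcal/mol to +4.2 kcal/mol.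

Carried out on this step, the rule gives 15.7 kcal/mol plus 3.1 kcal/mol, that is 18.8 kcal/mol; in the conductor-like model of acetonitrile the calculation finds 17.5 kcal/mol, so that 1.3 kcal/mol lies between the two, inside the margin; with nothing added the gap would be 1.8 kcal/mol.

How often such an estimate holds was counted on some computed cases of the class; for further cases it may hold less often.

The def2-SVP basis is too small for the bonds of oxidised sulfur. On the same geometries the more reliable ωB97M-V/def2-TZVP gives this step a gas-phase barrier of 25.9 kcal/mol.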